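`FC(F)(F)O[C:4]1=[C:7](C(F)(F)F)[C@H:8]2CC[C@@H:6]1[C:1]2=[O:2]`

Two different groups flank the reacting atoms of the ketone: a trifluoromethoxy group on C4, which is bonded to C6, and a trifluoromethyl group on C7, which is bonded to C8. The carbonyl carbon C1 bridges C6 and C8, and two methylene groups also connect that pair. The step is drawn as `FC(F)(F)O[C:4]1=[C:7](C(F)(F)F)[C@H:8]2CC[C@@H:6]1[C:1]2=[O:2]>>[O+:2]#[C-:1].FC(F)(F)O[C:4]1=[CH:6]CC[CH:8]=[C:7]1C(F)(F)F`. The step drawn here, read from left to right, is a cheletropic loss of carbon monoxide from a cyclic ketone to a diene. Two bonds break, C6-C1 and C8-C1, and C1 departs with O2. In the six-membered ring that remains, C6-C4 rises to a double bond, C7-C8 rises to a double bond, and C4-C7 drops to a single bond; in the departing carbon monoxide, C1-O2 rises to a triple bond. How far do the two breaking bonds stretch at the transition state, and how far has the bonding in the ring changed there? Where between reactant and product does that point lie?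

The optimised reactant has C6-C1 measuring 1.56 Å at the reactant end of the path and C8-C1 measuring 1.54 Å. The saddle point, with a single imaginary frequency of 474i cm-1, has lengths of 2.15 Å for C6-C1 and 2.05 Å for C8-C1 at the transition state. The bond orders are of Wiberg's kind, in the IAO basis and the charges are IAO charges, at B3LYP-D3(BJ)/def2-SVP. At this point the breaking bonds carry a C6-C1 bond order of 0.37 at the transition state and a C8-C1 bond order of 0.43. C6-C1 has covered 59% of the way to its product bond order, and C8-C1 has covered 54% of the way to its product bond order. In the ring, the same structure has a C6-C4 bond order of 1.38, a C7-C8 bond order of 1.34 and a C4-C7 bond order of 1.34. The carbon-oxygen bond of the departing carbonyl group stands at a C1-O2 bond order of 2.27. The two breaking bonds have made 56% of their change in bond order on average, and this is a central transition state. The path has a single stage.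

How high is this saddle point, and where does the step end? Energies are given in electronic energy at B3LYP-D3(BJ)/def2-TZVP//B3LYP-D3(BJ)/def2-SVP in the gas phase and a barrier is counted from the reactant at its lowest located minimum, unless something else is named. The climb comes out as a barrier of 30.0 kcal/mol at B3LYP-D3(BJ)/def2-TZVP//B3LYP-D3(BJ)/def2-SVP in the gas phase, in electronic energy, above the reactant at its lowest located minimum. The step ends with a reaction energy of 3.0 kcal/mol at B3LYP-D3(BJ)/def2-TZVP//B3LYP-D3(BJ)/def2-SVP in the gas phase, in electronic energy, between the separate, relaxed molecules of the two sides.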